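`C1CC1[NH2+:1][BH3-:3].C[C:4](c1ncco1)=[O:7]`

The bonds that have to be made and broken, at H1, H3 and their partners, can be read from the labels of this reaction: `C1CC1[NH2+:1][BH3-:3].C[C:4](c1ncco1)=[O:7]>>C1CC1[NH:1][BH2:3].C[C@@H:4](c1ncco1)[OH:7]`.

As drawn, from left to right, this step is a transfer of two hydrogens from an amine borane to a carbonyl group.

What are the two molecules on the left? One is a borane bound to an amine. N1 carries a three-membered carbon ring, B3 and two hydrogens, H1 among them. B3 carries three hydrogens, H3 among them. N1 bears a formal positive charge and B3 a formal negative charge. The other molecule is a ketone. C4 is double-bonded to O7 and carries a methyl group and a five-membered ring. That ring holds one nitrogen and one oxygen, and C4 is attached to the ring carbon between them.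

Which bonds change? Two bonds break: H1-N1 and B3-H3. Two bonds form: H1-O7 and H3-C4. H1 passes from N1 to O7, and H3 passes from B3 to C4. C4-O7 drops to a single bond.

What stands on the right? N1 and B3 bear no formal charge, N1 with one hydrogen and B3 with two. C4 holds four different groups and is drawn with one defined configuration.

Every barrier here is an electronic energy at B3LYP-D3(BJ)/def2-SVP; barriers are heights above the separated molecules; every structure stays as optimised in the gas phase; a solvent model changes the energy alone. In a conductor-like polarizable continuum model of acetonitrile this step's barrier is 7.6 kcal/mol; in the SMD (solvation model based on density) continuum model of acetonitrile it is 9.2 kcal/mol: the change of model shifts the barrier by +1.6 kcal/mol. Looking at all 292 counted steps of this class, the median shift of the barrier is +1.4 kcal/mol; eight of ten lie between +1.1 kcal/mol and +1.6 kcal/mol; this step, itself counted, lies at the upper edge of that span. If a further step of this class is in question, add 1.4 kcal/mol to the value in the conductor-like model of acetonitrile, and the result estimates that step's barrier in the SMD model of acetonitrile; the margin that goes with the estimate is 0.3 kcal/mol, the farthest that the span runs from its median; the margin is on the shift alone, not on how true either model is. Worked through for this step, 7.6 kcal/mol plus 1.4 kcal/mol equals 9.0 kcal/mol, beside 9.2 kcal/mol computed in the SMD model of acetonitrile, and that leaves 0.2 kcal/mol, inside the margin; the barrier in the conductor-like model of acetonitrile, left as it is, lies 1.6 kcal/mol from the value computed in the SMD model of acetonitrile.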